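`C=C[N:1]=[N+:6]=[N-:9].FC[C:8]#[CH:7]`

The bonds we have to make are N1-C8 and N9-C7, and here they are on the board: `C=C[N:1]=[N+:6]=[N-:9].FC[C:8]#[CH:7]>>C=C[n:1]1[n:6][n:9][cH:7][c:8]1CF`. The drawing shows none to break. N1, N6 and N9 form the chain of three nitrogens in `C=CN=[N+]=[N-]`, and C8 and C7 are the two carbons of the triple bond in `[CH:7]#[C:8]CF`. C8 carries the fluoromethyl group and C7 carries a hydrogen. The product `C=Cn1nncc1CF` holds a five-membered ring.

Now we change one thing. We wipe the vinyl group off N1 and write a pentafluorophenyl group in its place, which gives `[N-:9]=[N+:6]=[N:1]c1c(F)c(F)c(F)c(F)c1F`. The partner `C#CCF` stays as it is. The group we have changed sits directly on N1, an atom that gains a bond, and N9 stands at the other end of the chain.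

So we have some open questions on the board. What does this swap do to the barrier? Does anything change at N1-C8, the bond that forms at the substituted nitrogen? Does anything change at N9-C7, at the other end of the chain? And what happens to the charges on the reacting atoms?

For the energies, we agree that the level is ωB97M-V/def2-TZVP//B3LYP-D3(BJ)/def2-SVP in the gas phase, the energies are given in electronic energy and a barrier is counted from the separated molecules, unless something else is named. For this one swap on N1, going from the vinyl member to the pentafluorophenyl member lowers the barrier in electronic energy above the separated molecules at ωB97M-V/def2-TZVP//B3LYP-D3(BJ)/def2-SVP in the gas phase by 3.8 kcal/mol, from 19.0 kcal/mol to 15.2 kcal/mol.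

Now we walk over to the two transition states, and for the atoms there, the charges are IAO charges and the bond orders are of Wiberg's kind, in the IAO basis, at B3LYP-D3(BJ)/def2-SVP. Where on the path do they stand? The transition state is early in both members. How long are the two forming bonds in the vinyl member? N9-C7 at the transition state of the vinyl member, 2.09 Å, is shorter than N1-C8, 2.23 Å. And with the pentafluorophenyl group on N1? N1-C8 at the transition state of the pentafluorophenyl member, 2.24 Å, is longer than N9-C7, 2.09 Å. We put the two members side by side, atom by atom: the two members are about the same in the N1-C8 distance, the N9-C7 distance, the charge on N1, the charge on N9, the charge on C8 and the charge on C7, all at the transition state.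

Where does each member end up once the ring has closed? The reaction energy in electronic energy between the separate, relaxed molecules of the two sides at ωB97M-V/def2-TZVP//B3LYP-D3(BJ)/def2-SVP in the gas phase for the vinyl member, -73.4 kcal/mol, is lower than that for the pentafluorophenyl member, -72.3 kcal/mol. And a second pair of barriers goes on the board, for us to set beside the first: the barrier in electronic energy above the separated molecules at B3LYP-D3(BJ)/def2-SVP in the gas phase for the vinyl member, 12.7 kcal/mol, is higher than that for the pentafluorophenyl member, 8.4 kcal/mol.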